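What happens to the ring closure `C[C:8]#[N+:7][C-:3](c1ccc([N+](=O)[O-])cc1)[CH:5]=[CH2:6]>>C[C:8]1=[N:7][C:3](c2ccc([N+](=O)[O-])cc2)=[CH:5][CH2:6]1` when the 4-nitrophenyl group on C3 gives way to the methoxy group, as in `CO[C-:3]([CH:5]=[CH2:6])[N+:7]#[C:8]C>>CO[C:3]1=[CH:5][CH2:6][C:8](C)=[N:7]1`?

Begin with the bonds. C8-C6 forms, and it is the one new bond in both reactions. C3-C5 rises to a double bond, C5-C6 drops to a single bond, and N7-C8 drops from a triple to a double bond. Nothing in either drawing breaks outright. Now read each reactant as a chain: C8 carries a methyl group and is triply bonded to N7, N7 is bonded to C3, C3 is bonded to C5, and C5 is doubly bonded to C6. The formal plus charge sits on N7 and the formal minus charge on C3. Each product is drawn as a five-membered ring.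

Now the change. The group that varies stands on C3, one of the atoms whose bonds change. In one member C3 bears the 4-nitrophenyl group, attached through a ring carbon; in the other it bears the methoxy group, attached through oxygen. C3 is joined to C5 and N7, and these two atoms are joined to C6 and C8, the ends of the new bond. Everything else in the two reactants is the same.

Three questions stay open. What does the swap do to the barrier? What does each transition state look like? Where does each step end?

Take the barrier to begin with. A word on the numbers: energies are given in electronic energy at ωB97M-V/def2-TZVP//B3LYP-D3(BJ)/def2-SVP in the gas phase, unless something else is named, and a barrier is counted from the reactant at its lowest located minimum. In the calculation, from the methoxy member to the 4-nitrophenyl member the barrier in electronic energy above the reactant at its lowest located minimum at ωB97M-V/def2-TZVP//B3LYP-D3(BJ)/def2-SVP in the gas phase goes up by 1.2 kcal/mol, from 7.8 kcal/mol to 9.0 kcal/mol.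

Turn to the two transition states. The progress of a bond at such a point is read from its bond order, and the bond orders are of Wiberg's kind, in the IAO basis, at B3LYP-D3(BJ)/def2-SVP. By that measure, the transition state is early in both members.

The change was made on C3, and the ends of the new bond lie one atom beyond its neighbours. The bond to ask about is C8-C6, the one being made. How long is it at each saddle point? In the optimised structures, C8-C6 at the transition state of the 4-nitrophenyl member, 2.41 Å, is shorter than that bond at the transition state of the methoxy member, 2.47 Å.

Where each step ends comes next: in the calculation, the reaction energy in electronic energy between the separate, relaxed molecules of the two sides at ωB97M-V/def2-TZVP//B3LYP-D3(BJ)/def2-SVP in the gas phase for the 4-nitrophenyl member, -52.0 kcal/mol, is higher than that for the methoxy member, -54.4 kcal/mol.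

Finally, for the same pair of barriers, the barrier in electronic energy above the reactant at its lowest located minimum at B3LYP-D3(BJ)/def2-SVP in the gas phase for the 4-nitrophenyl member, 11.7 kcal/mol, is higher than that for the methoxy member, 10.1 kcal/mol.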